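Bonds to track in `c1coc(N=[C:2]=[N:5]c2ccco2)c1.[O:6]=[CH:7][OH:3]>>c1coc(/N=[C:2](/[NH:5]c2ccco2)[O:6][CH:7]=[O:3])c1`: N5-H3 and C2-O6 form, O3-H3 breaks. As drawn, from left to right, this step is an addition of a carboxylic acid to a carbodiimide over a ring of six, giving the O-acylisourea.

Partners next. The carbodiimide has C2 at its centre, a carbon with no hydrogen, double-bonded to N5 on one side and to an unlabelled nitrogen on the other. Each of these two nitrogens carries a furan ring, a five-membered ring with one oxygen, attached through the ring carbon next to that oxygen. The two halves are drawn alike, and the labels pick N5 as the nitrogen that takes the hydrogen. The acid is formic acid: C7 carries one hydrogen of its own, a double bond to O6 and a single bond to O3, and O3 holds H3.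

H3 passes from O3 to N5. The atom that bonds to C2 is O6, the carbonyl oxygen of the acid, and the hydroxyl oxygen O3 stays off C2. The two oxygens trade roles at C7: C7-O3 rises to a double bond, O6-C7 drops to a single bond, and O6 becomes the bridge between C2 and C7. N5-C2 drops to a single bond. In the product, C2 carries O6, N5 and the unlabelled nitrogen, while N5 carries C2, the former H3 and its furan ring.

No structure was relaxed in a solvent model: each such model acts on the gas-phase geometries as they are; a barrier is counted from the separated molecules; the barriers told here are electronic energies, all at B3LYP-D3(BJ)/def2-SVP. The barrier of this step is 6.1 kcal/mol in the gas phase, 8.2 kcal/mol in a conductor-like polarizable continuum model of toluene: a change of +2.1 kcal/mol. Across the 53 steps counted in this class, eight of ten shifts lie from +1.8 kcal/mol to +2.6 kcal/mol, around a median of +2.4 kcal/mol; this step, itself counted, lies within that span. Should a further step of the class come up, the estimate of the barrier in the conductor-like model of toluene is the value in the gas phase plus 2.4 kcal/mol; that estimate has a margin of 0.6 kcal/mol, the farthest that the span runs from its median; what the margin covers is the shift's spread among the counted steps, not a model's error. This step's barrier by the rule is 6.1 kcal/mol plus 2.4 kcal/mol, which is 8.5 kcal/mol, beside 8.2 kcal/mol computed in the conductor-like model of toluene, and that leaves 0.3 kcal/mol, inside the margin; with nothing added the gap would be 2.1 kcal/mol. On the same geometries the more reliable ωB97M-V/def2-TZVP gives this step a gas-phase barrier of 12.5 kcal/mol.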